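How far does the barrier of the step `C[SiH:4](C)[CH2:5][C:9](CC#N)=[O:8]>>C[SiH:4](C)[O:8][C:9](CC#N)=[CH2:5]` move between two kinds of calculation, and what should I allow for on a next step of its kind?

Let us begin with the bonds: Si4-O8 has to be made, and Si4-C5 has to be broken. As drawn, from left to right, this step is a 1,3-shift of a silyl group from carbon to oxygen.

Now take the reactant slowly, atom by atom, as drawn in `C[SiH:4](C)[CH2:5][C:9](CC#N)=[O:8]`. Its silicon, Si4, carries two methyl groups and one hydrogen, and its fourth bond goes to the methylene carbon C5. Besides Si4, C5 bears two hydrogens and is bonded to C9. C9 is a carbonyl carbon: it has a double bond to O8, a single bond to C5 and a single bond to a cyanomethyl group, which is a methylene carbon carrying the cyano group. The molecule is a ketone with the silyl group on the methylene carbon at one side of the carbonyl. C5, C9 and O8 are the three atoms of the shift, with C9 in the middle. The two methyl groups and the hydrogen stay on Si4, the cyanomethyl group stays on C9, and the cyano group has no bond among those that change.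

In the product, `C[SiH:4](C)[O:8][C:9](CC#N)=[CH2:5]`, Si4-O8 is the new bond, C5-C9 rises to a double bond and C9-O8 drops to a single bond. C5 is now a methylene end, bearing two hydrogens and C9, and O8 stands between Si4 and C9.

Gas phase, electronic energies, barriers from the reactant at its lowest located minimum; the geometries come from B3LYP-D3(BJ)/def2-SVP. From B3LYP/def2-SVP to B3LYP-D3(BJ)/def2-SVP this step's barrier goes from 36.0 kcal/mol to 36.9 kcal/mol: by +0.9 kcal/mol. In its class, 118 steps computed alike, the same change comes to +1.0 kcal/mol in the median and to between -0.1 kcal/mol and +1.7 kcal/mol in eight of ten: this step lies inside that span. The barrier at B3LYP/def2-SVP with the class's median added came within 1.1 kcal/mol of the barrier at B3LYP-D3(BJ)/def2-SVP in eight of ten or more of these steps: allow for as much on a next step of the class. For this step too the sum came within the allowance: 37.0 kcal/mol, 0.1 kcal/mol from its barrier at B3LYP-D3(BJ)/def2-SVP; without the median added the miss is 0.9 kcal/mol; this step is one of the 118 steps counted.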